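Let us start at the left of the board. A thiophene carries an isopropyl group on one side of its sulfur and a five-membered ring on the other. That ring holds two oxygens, one nitrogen and two carbons, and one of those carbons bears an exocyclic carbonyl oxygen. Here is the step with its labels: `CC(C)c1cc[c:6](-[c:4]2[n:9][o:8][c:3](=O)[o:7]2)s1>>CC(C)c1cc[c:6]([N:9]=[C:4]=[O:7])s1.O=[C:3]=[O:8]`.

The step drawn here, read from left to right, is a loss of carbon dioxide from a dioxazolone to an isocyanate (the Lossen type).

Reading the labels, C6 of the thiophene is bonded to C4, and C4 sits between N9 and O7. N9 is bonded to O8, and O8 and O7 are both bonded to C3. On the right, C6-N9 forms. C6-C4 breaks, N9-O8 breaks and C3-O7 breaks. So C3 and O8 leave as carbon dioxide, and C4 stands between N9 and O7 in the isocyanate.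

How high should this climb be, from the structures alone? The forecaster reasoned that stretching N9-O8 and partly breaking C3-O7 would set the barrier. The forecaster judged C6 to be a good migrating group. It thought the electron-rich sulfur ring could donate into the electron-poor nitrogen as the oxygen departed. It reasoned that the isopropyl group would enrich the ring slightly further. It concluded that these features should ease the climb. For the reaction energy, the forecaster expected a downhill step. It reasoned that carbon dioxide would leave as an exceptionally stable molecule. It argued that a weak nitrogen-oxygen single bond and a ring carbonate would be traded for the two strong double bonds of an isocyanate.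

Now to the calculation, and first our convention: unless the sentence names something else, read every energy as electronic energy at ωB97M-V/def2-TZVP on geometries from B3LYP-D3(BJ)/def2-SVP in the gas phase and every barrier as measured from the reactant at its lowest located minimum. The saddle point stands at a barrier of 44.0 kcal/mol in electronic energy above the reactant at its lowest located minimum at ωB97M-V/def2-TZVP//B3LYP-D3(BJ)/def2-SVP in the gas phase. The blind forecast of 30.0 kcal/mol for the barrier in electronic energy above the reactant at its lowest located minimum at ωB97M-V/def2-TZVP//B3LYP-D3(BJ)/def2-SVP in the gas phase came out 14.0 kcal/mol too low.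

Let us walk through the kinds of energy. Zero-point energy brings in a barrier of 41.1 kcal/mol in electronic energy with zero-point energy above the reactant at its lowest located minimum at ωB97M-V/def2-TZVP//B3LYP-D3(BJ)/def2-SVP in the gas phase. Enthalpy comes next, with a barrier of 41.7 kcal/mol in enthalpy above the reactant at its lowest located minimum at ωB97M-V/def2-TZVP//B3LYP-D3(BJ)/def2-SVP in the gas phase. Free energy then gives a barrier of 40.1 kcal/mol in free energy (harmonic, 1 atm) above the reactant at its lowest located minimum at ωB97M-V/def2-TZVP//B3LYP-D3(BJ)/def2-SVP in the gas phase. The low-mode treatment gives a barrier of 40.4 kcal/mol in free energy (low modes after Grimme, 1 atm) above the reactant at its lowest located minimum at ωB97M-V/def2-TZVP//B3LYP-D3(BJ)/def2-SVP in the gas phase.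

The standard state fixes the concentration to which a free energy refers, and for dissolved species that reference is a fixed molarity. On that footing we write a barrier of 40.1 kcal/mol in free energy (harmonic, 1 M) above the reactant at its lowest located minimum at ωB97M-V/def2-TZVP//B3LYP-D3(BJ)/def2-SVP in the gas phase, and beside it a barrier of 40.4 kcal/mol in free energy (low modes after Grimme, 1 M) above the reactant at its lowest located minimum at ωB97M-V/def2-TZVP//B3LYP-D3(BJ)/def2-SVP in the gas phase.

From where do we count? The minimum at the end of the path is a starting point of its own, and from there the calculation has a barrier of 43.3 kcal/mol in electronic energy above the minimum at the reactant end of the path at ωB97M-V/def2-TZVP//B3LYP-D3(BJ)/def2-SVP in the gas phase.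

Now to where the step leads. The path closes with a -38.1 kcal/mol reaction energy in electronic energy between the minima at the two ends of the path at ωB97M-V/def2-TZVP//B3LYP-D3(BJ)/def2-SVP in the gas phase. The same two ends show a -43.3 kcal/mol reaction energy in electronic energy between the minima at the two ends of the path at B3LYP-D3(BJ)/def2-SVP in the gas phase. The separate molecules give a -35.0 kcal/mol reaction energy in electronic energy between the separate, relaxed molecules of the two sides at ωB97M-V/def2-TZVP//B3LYP-D3(BJ)/def2-SVP in the gas phase. The blind forecast of -55.0 kcal/mol for the reaction energy in electronic energy between the separate, relaxed molecules of the two sides at ωB97M-V/def2-TZVP//B3LYP-D3(BJ)/def2-SVP in the gas phase came out 20.0 kcal/mol too low.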